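On seeing `[CH:5]#[N+:9][S-:8].CC[C:3]#[C:7]C(=O)OC>>CC[c:3]1[s:8][n:9][cH:5][c:7]1C(=O)OC`, the forecaster thought at once of the ester group on C7. The step drawn here, read from left to right, is a 1,3-dipolar cycloaddition of a nitrile sulfide to an alkyne. Partner A is `[CH:5]#[N+:9][S-:8]`, which bears C5, S8 and N9, and partner B is `CC[C:3]#[C:7]C(=O)OC`, which bears C3 and C7. In partner A, N9 stands between C5 and S8, and C5 carries a hydrogen. In partner B, C3 carries the ethyl group and C7 carries the ester group, with the triple bond between them. Two bonds form, C5-C7 and S8-C3. The atoms of the new ring run C3, S8, N9, C5, C7 and back to C3. The product is a five-membered ring.

The forecaster mistakenly reasoned that the ester group would make C7 the electrophilic end of the triple bond, though that end is really the far carbon, C3. It thought the ethyl group on C3 would be a mild donor. To the forecaster, C5 would carry the larger coefficient in the filled frontier orbital of partner A, but this is mistaken: in a nitrile sulfide the sulfur carries it and is the nucleophilic end. From these mistaken premises the forecaster concluded that C5 should be the nucleophilic end and should reach for C7. The forecaster expected C5-C7 to be the tighter of the two contacts at the saddle point. Sulfur was thought to be the soft, diffuse end of partner A. It reasoned that a sulfur-carbon bond would be long by nature, so S8-C3 should still be quite extended at the saddle point. The forecaster assumed that partner A would be a reactive dipole with a small frontier gap toward this alkyne. It expected the new ring to bring a large release of energy. It reasoned that this driving force and the polar match it had assumed between C5 and C7 should push the transition state toward the reactant side, and that it would therefore be early. The alkyne should be only slightly bent there, and partner A should be still nearly linear. The forecaster concluded with one figure for the barrier and one for each forming bond.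

Now to the molecules themselves. Between the separate partners, the gap from the HOMO of partner A to the LUMO of partner B at B3LYP-D3(BJ)/def2-SVP, 5.2 eV, is smaller than the gap from the HOMO of partner B to the LUMO of partner A at B3LYP-D3(BJ)/def2-SVP, 6.7 eV. The path has a single stage. The optimised saddle point has a single imaginary frequency of 326i cm-1. Of the stretching of the two forming bonds in the imaginary mode, C5-C7 makes up 86%.

How tight are the two contacts in that structure? The calculation has C5-C7 at 2.30 Å at the transition state. The forecast of 2.25 Å for C5-C7 is 0.05 Å shorter than the calculated value and counts as a hit. At the sulfur end, the structure shows S8-C3 at 2.87 Å. The forecast of 2.65 Å for S8-C3 is 0.22 Å shorter than the calculated value. For scale, the finished ring has C5-C7 at 1.44 Å at the product end of the path and S8-C3 at 1.72 Å.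

How far have the bonds come? The bond orders are of Wiberg's kind, in the IAO basis and the charges are IAO charges, at B3LYP-D3(BJ)/def2-SVP. The two new contacts carry a C5-C7 bond order of 0.21 at the transition state and an S8-C3 bond order of 0.19. The two triple bonds stand with a C5-N9 bond order of 2.30 and a C7-C3 bond order of 2.50. C5-C7 stands at 17% of its change in bond order, and S8-C3 stands at 16% of its change in bond order. C5-C7 and S8-C3 are about equally far along at the transition state. On average the two forming bonds stand at 16% of their change in bond order at the transition state. On where the saddle point stands along the path, the blind forecast that the transition state would be early holds: the transition state is early. Between the two molecules, partner A has given up 0.04 e of charge at the transition state and partner B has taken up 0.04 e of charge at the transition state.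

What remains is the energy. What follows is electronic energy at ωB97M-V/def2-TZVP on geometries from B3LYP-D3(BJ)/def2-SVP in the gas phase wherever nothing else is named, with each barrier counted from the separated molecules. Over the whole step, the balance comes to a -94.6 kcal/mol reaction energy in electronic energy between the separate, relaxed molecules of the two sides at ωB97M-V/def2-TZVP//B3LYP-D3(BJ)/def2-SVP in the gas phase.

How high is the climb on the way there? The cost of bending the partners and the return from their contact can be set side by side: the 9.7 kcal/mol of electronic energy to distort partner A, the 8.8 kcal/mol of electronic energy to distort partner B and the electronic interaction energy of -14.4 kcal/mol between them add up to the barrier of 4.1 kcal/mol in electronic energy above the separated molecules at B3LYP-D3(BJ)/def2-SVP in the gas phase. The climb comes out as an 8.4 kcal/mol barrier in electronic energy above the separated molecules at ωB97M-V/def2-TZVP//B3LYP-D3(BJ)/def2-SVP in the gas phase. The blind forecast of 13.0 kcal/mol for the barrier in electronic energy above the separated molecules at ωB97M-V/def2-TZVP//B3LYP-D3(BJ)/def2-SVP in the gas phase lies 4.6 kcal/mol over the calculated value.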